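Start with what our forecaster had on the desk: the structures, the bonds that change, the level, the medium and the question. Every computed number stayed hidden from it. So put yourself in the same seat and look at the reaction as drawn: `C[C:7](=[O:2])[CH:10]=[C:5]=[O:3].c1coc([C:8]#[CH:1])c1>>C[c:7]1[o:2][c:8](-c2ccco2)[cH:1][c:5](=[O:3])[cH:10]1`. As drawn, from left to right, this step is a [4+2] cycloaddition of an alpha-oxoketene with an alkyne to a 4H-pyran-4-one. Partner A is `C[C:7](=[O:2])[CH:10]=[C:5]=[O:3]`, which bears O2, O3, C5, C7 and C10, and partner B is `[CH:1]#[C:8]c1ccco1`, which bears C1 and C8.

What can you read off the drawing? In partner A, O2 is the carbonyl oxygen on C7, and C7 also carries the methyl group. C7 is joined to C10, and C10 to C5, which carries O3. In partner B, C8 carries the furan ring and C1 is the terminal alkyne carbon. Two bonds must form, O2-C8 and C5-C1. The product has a six-membered ring that holds one oxygen, and O3 ends up as its ring ketone.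

Now, what did the forecaster make of this? The forecaster reasoned that C5 would be a strong electrophile and that C1 would be the more nucleophilic end of the triple bond. It reasoned that C5-C1 would therefore run ahead of O2-C8. Positive character should then build on C8, and the furan ring should donate into it. The forecaster guessed a distance for each forming bond at the transition state, and it expected O2-C8 to be the longer of the two. The forecaster concluded that the transition state would be early, with one bond unformed and the ketene part largely intact. On the barrier, the forecaster reasoned that a strongly downhill step and the furan donor would ease the climb, while an alkyne should be a poorer partner than an alkene.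

So let us go to the calculation, and take the geometry to begin with. How long are the forming bonds? The optimised saddle point has O2-C8 at 2.79 Å at the transition state. The forecast of 2.60 Å for O2-C8 came out 0.19 Å too short. Beside it stands C5-C1 at 1.94 Å. The forecast of 2.05 Å for C5-C1 came out 0.11 Å too long, which counts as a hit. To give you a yardstick, compare O2-C8 at 1.36 Å at the product end of the path and C5-C1 at 1.47 Å.

How far has each bond come? Bond orders are Wiberg bond orders in the IAO basis and charges are IAO charges, at B3LYP-D3(BJ)/def2-SVP. The bond order of O2-C8 at the transition state, 0.01, is smaller than that of C5-C1, 0.40. O2-C8 has covered 1% of the way to its product bond order at the transition state, and C5-C1 has covered 37% of the way to its product bond order. On average the two forming bonds stand at 19% of their change in bond order, and you can add a synchronicity of 0.04 at the transition state. Inside partner A you find C7-C10 with a bond order of 1.16 at the transition state, O2-C7 with a bond order of 1.70 and C10-C5 with a bond order of 1.46. Elsewhere in the framework stand C8-C1 with a bond order of 2.39 and C5-O3 with a bond order of 1.86. So where on the path does the saddle point lie? The blind forecast that the transition state would be early holds: the transition state is early.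

Now we turn to energies. What follows is electronic energy at ωB97M-V/def2-TZVP on geometries from B3LYP-D3(BJ)/def2-SVP in the gas phase wherever nothing else is named, with each barrier counted from the separated molecules. Take the frontier orbitals to begin with: the gap from the HOMO of partner A to the LUMO of partner B at B3LYP-D3(BJ)/def2-SVP, 6.2 eV, is larger than the gap from the HOMO of partner B to the LUMO of partner A at B3LYP-D3(BJ)/def2-SVP, 4.5 eV. And the charge between the partners? Partner B has given up 0.31 e of charge at the transition state, and partner A has taken up 0.31 e of charge at the transition state. Over the whole step you get a reaction energy of -59.3 kcal/mol in electronic energy between the separate, relaxed molecules of the two sides at ωB97M-V/def2-TZVP//B3LYP-D3(BJ)/def2-SVP in the gas phase. How high is the climb on the way there? The calculation gives a barrier in electronic energy above the separated molecules at ωB97M-V/def2-TZVP//B3LYP-D3(BJ)/def2-SVP in the gas phase that comes to 17.3 kcal/mol. The blind forecast of 19.0 kcal/mol for the barrier in electronic energy above the separated molecules at ωB97M-V/def2-TZVP//B3LYP-D3(BJ)/def2-SVP in the gas phase came out 1.7 kcal/mol too high, which counts as a hit.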